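In `O=[S:7]1(=O)[CH2:4][CH:6]=[CH:1][CH:8]=[C:10](Oc2ccccc2)[CH2:2]1>>O=[S:7]=O.c1ccc(O[C:10](/[CH:8]=[CH:1]\[CH:6]=[CH2:4])=[CH2:2])cc1`, the sulfur S7 carries two oxo oxygens and two ring carbons, C4 and C2, each a methylene group. Next to C4 stands C6, an alkene carbon with one hydrogen; next to C2 stands C10, an alkene carbon with no hydrogen, which bears the phenoxy group through its oxygen. As drawn, from left to right, this step is a cheletropic loss of sulfur dioxide from a 2,7-dihydrothiepine 1,1-dioxide to a hexa-1,3,5-triene whose middle double bond is cis along the chain. The ring of the reactant has seven atoms: S7, then C4, C6, C1, C8, C10 and C2, which is bonded back to S7. Its two carbon-carbon double bonds, C6-C1 and C8-C10, are joined by the single bond C1-C8 and make up a conjugated diene. The phenoxy group stands on one end carbon of that diene, so the two methylene carbons have unlike neighbours as drawn. Two bonds break, C4-S7 and C2-S7, and S7 departs with its two oxygens as sulfur dioxide, `O=S=O`. C6-C1 drops to a single bond and C8-C10 drops to a single bond. C4-C6 rises to a double bond, C1-C8 rises to a double bond and C10-C2 rises to a double bond. In the open-chain product `[CH2:4]=[CH:6]/[CH:1]=[CH:8]\[C:10](=[CH2:2])Oc1ccccc1`, C4 and C2 are now terminal alkene carbons, and the phenoxy group stands on C10, the second carbon of the chain counted from C2. Gas phase, electronic energies, barriers from the reactant at its lowest located minimum; the geometries come from B3LYP-D3(BJ)/def2-SVP. +17.3 kcal/mol: by so much this step's barrier moves from B3LYP-D3(BJ)/def2-SVP, 16.5 kcal/mol, to ωB97M-V/def2-TZVP, 33.8 kcal/mol. Eight of ten of the 137 steps of its class computed alike show a move between +16.2 kcal/mol and +17.3 kcal/mol, with a median of +16.9 kcal/mol: this step lies at the upper edge of that span. Take the barrier at B3LYP-D3(BJ)/def2-SVP of a next step computed alike and add the median of its class; the barrier at ωB97M-V/def2-TZVP should lie within 0.7 kcal/mol of that: in eight of ten cases or more a counted step stayed within the allowance. Before anything is added, this step's two barriers stand 17.3 kcal/mol apart; the median puts the sum at 33.4 kcal/mol, a distance of 0.4 kcal/mol: within the allowance. The 137 steps counted include this step.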